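On the ring of the pyrone `O=c1o[cH:8][c:4](Cl)[cH:5][cH:3]1`, C3 stands next to the ring carbonyl carbon and C8 next to the ring oxygen, and the chlorine on C4 lies beside C8. On the alkyne `CC(=O)[C:6]#[CH:1]`, an acetyl group sits on C6 and a hydrogen on C1. The two molecules appear on the product side as one, `CC(=O)[C:6]1=[CH:1][C@H:8]2OC(=O)[C@@H:3]1[CH:5]=[C:4]2Cl`.

As drawn, from left to right, this step is a Diels-Alder reaction of a 2-pyrone with an alkyne.

Two bonds are new on the product side: C3-C6 and C8-C1. Each joins a ring carbon of the pyrone to one end of the triple bond, the acetyl-bearing C6 going to the carbon next to the ring carbonyl and the terminal C1 to the carbon next to the ring oxygen. No bond between two atoms is gone as drawn; what changes elsewhere is order. In the drawn pyrone, double bonds lie at C3-C5 and C4-C8, and each of these drops to a single bond. C5-C4 rises to a double bond. C6-C1, a triple bond in the alkyne, is a double bond in the product. The product is bicyclic: C3 and C8 are bridgehead atoms, each bearing a hydrogen and each drawn with a defined configuration. Three bridges of two atoms each link them: C6-C1, C5-C4, and the ester unit of carbonyl carbon and ring oxygen.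

For both reaction energies the reactant side's energy is taken off the product side's: a difference between the separate, relaxed molecules of the two sides; energies, geometries and harmonic frequencies alike come from B3LYP-D3(BJ)/def2-SVP, gas phase; the class is one in which two molecules become one. The correction of this step is +4.7 kcal/mol: its reaction energy is -44.9 kcal/mol in electronic energy and -40.2 kcal/mol with zero-point energy. Zero-point energy is what vibrations hold even at absolute zero; one molecule made from two has more vibrations than the two had together. Taking every class together, over 22,029 computed steps in which two molecules become one, none larger than 28 non-hydrogen atoms, the corrections have their median at +4.5 kcal/mol; +3.4 kcal/mol to +5.6 kcal/mol holds four in five; a step of an unknown class can go by this: add 4.5 kcal/mol to its electronic reaction energy, give or take 1.1 kcal/mol. That count is mostly of cycloadditions, though, and a whole class of any kind can lie outside its margin. For the 389 steps counted in this class alone the correction has a median of +4.1 kcal/mol and spans +3.7 kcal/mol to +4.6 kcal/mol in four cases of five; the step told here stands over that range. The reaction energy with zero-point energy of a further step of this class is estimated by its electronic reaction energy plus 4.1 kcal/mol, the margin being 0.5 kcal/mol, that range's farthest reach from its median; it is the correction's spread that the margin measures: how accurate the reaction energy is at this level is another matter. Here the rule by the count of molecules yields -40.4 kcal/mol and the calculation -40.2 kcal/mol: a gap of 0.2 kcal/mol, inside that rule's margin of 1.1 kcal/mol. The class's rule, worked likewise: -44.9 kcal/mol plus 4.1 kcal/mol gives -40.8 kcal/mol, 0.6 kcal/mol from the computed -40.2 kcal/mol, outside the class's margin of 0.5 kcal/mol; here the coarser rule comes nearer.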